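Start at the methoxy end of the drawing: `CO[c:2]1cccc[c:7]1[N:4]1[CH2:3][CH2:1][N:8](c2nc(Cc3c(F)cccc3F)c(C)c(=O)[nH]2)[CH2:5][CH2:6]1`. The methoxy group sits on aromatic carbon C2 of a benzene ring, and the neighbouring ring carbon, C7, carries N4 of a piperazine. From N4 the piperazine runs through C3 and C1 to N8, and back through C5 and C6 to N4. N8 carries the other end of the molecule, a pyrimidinone joined at the carbon between its ring nitrogens. That ring also holds a nitrogen bearing hydrogen, a carbonyl, a methyl group and a difluorobenzyl arm, with the fluorines on both flanks of the benzylic attachment. No bond forms or breaks here, and the drawing stays the same from start to finish. What changes is the fold of the central ring.

The neural network potential OrbMol v2 supplied the geometries and energies. The moving part is the ring path C6-C5-N8-C1-C3-N4, with the methoxyphenyl group on N4 and the pyrimidinone on N8. The step is a piperazine ring moving out of its chair.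

The drawing leaves several things open. What shape does the ring reach? How does N8 change on the way, with the pyrimidinone attached to it? How far does the ring pucker? How does the aryl group sit about C7-N4 at the top of the path? What does the climb cost, and where does the new form lie against the start?

A chair lies at the start and a twist-boat at the end. At the transition state the angle sum at N8 comes to 359°; it is about 350° in the chair and about 345° in the twist-boat. The total pucker of the ring is 0.54 Å in the chair, 0.65 Å at the transition state and 0.74 Å in the twist-boat. The departure from flat about C7-N4 is about 70° at the saddle.

The potential was built to copy ωB97M-V in def2-TZVPD. Now for the energies along this path. The measure is gas-phase electronic energy, from the first minimum. The path passes through a saddle point 4.3 kcal/mol above the start. The path was followed from one initial conformer. The second minimum sits 1.3 kcal/mol below the first. That leaves a return barrier of 5.6 kcal/mol. This is the first leg of a ring inversion; the way on to the other chair was not computed.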